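`N#Cc1cnc(C#N)[c:1]([Br:3])n1.[Cu:2]<-1([N:4]2CCCC2=O)<-[n]2c(cccc2)-c2cccc[n]12`

The groups next to Cu2 come first, and I read them off this step: `N#Cc1cnc(C#N)[c:1]([Br:3])n1.[Cu:2]<-1([N:4]2CCCC2=O)<-[n]2c(cccc2)-c2cccc[n]12>>[Cu:2]<-1(<-[n]2c(cccc2)-c2cccc[n]21)([N:4]1CCCC1=O)([c:1]1nc(cnc1C#N)C#N)[Br:3]`. In the starting complex Cu2 holds bipyridine and a deprotonated pyrrolidinone. Arrows in the drawing mark ligands that give both electrons of the bond. I see N4 inside the pyrrolidinone ring, bonded to the carbon that carries the oxygen. Then I turn to the partner. It is a pyrazine ring with cyano groups on it. C1 carries Br3 and sits between a ring nitrogen and a carbon with a cyano group. At the start the two drawn molecules lie together as a single complex. The aryl halide is not yet bound to Cu2 at the start, and its approach is part of the climb. The drawing shows an oxidative addition of an aryl halide to a neutral copper complex. By the drawing, Cu2-C1 and Cu2-Br3 form while C1-Br3 breaks. OrbMol v2 (a neural network potential) produced the geometries and energies. All three points were computed with paired spins, as a singlet.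

The forecaster was given the structures, the type of step, the method and a remark on the start, and no number. The forecaster read Cu2 as a copper(I) centre made unusually electron-rich by the neutral chelate and the strongly donating amide nitrogen N4, which made the metal a competent nucleophile. The arene looked extremely electron-poor, with C1 in a diazine ring beside a ring nitrogen and the cyano groups pulling further, and its empty orbital was taken to weigh heavily on C1. The saddle was therefore pictured as nucleophilic attack by Cu2 on C1, with bromide leaving as electron density flowed onto the ring. The forecaster reasoned that this put the barrier well below that of an ordinary aryl bromide, though the attractive stacked encounter at the start and the lack of any stabilisation for charge separation in the gas phase held it up. The crowded copper(III) product was costly in itself, but the withdrawing aryl, the amide donor, the bromide and a strong Cu2-C1 bond were thought to bring it almost level with the start. At the saddle the forecaster pictured Cu2-C1 as nearly formed and C1-Br3 stretched only moderately, an early break for so activated an arene.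

Now I turn to the calculation. OrbMol v2 approximates ωB97M-V/def2-TZVPD; a small network taught at this level on like steps corrected the electronic energies. The electronic energies hold no zero-point energy. Numbers mean gas-phase electronic energy, measured from the starting form. I read off a 20.8 kcal/mol barrier. Only one starting arrangement and conformer of the partners was followed. The step ends 14.9 kcal/mol above its start. Just this step of the cycle was calculated. Now I set the forecast against the energies. For the barrier the forecast came to 15.0 kcal/mol, 5.8 kcal/mol too low. The guess for end minus start, 1.0 kcal/mol, ended up 13.9 kcal/mol too low.

Next I follow the atoms around Cu2. In the product form Cu2 holds bipyridine, N4, C1 and Br3. C1-Br3 is 1.88 Å in the reactant form, 2.23 Å at the saddle point and 2.83 Å in the product form. At the saddle point Cu2-C1 is 2.00 Å, in the product form 1.87 Å. Cu2-Br3 passes from 2.37 Å at the transition state to 2.31 Å in the product form. Cu2-N4 is 1.95 Å at the saddle and 1.90 Å in the product form. I check the angles at Cu2 too. The angle C1-Cu2-Br3 moves from 61° in the transition state to 85° in the product form. The angle N4-Cu2-C1 runs from 93° in the transition structure to 86° in the product form. Last I hold the forecast against the geometry. For Cu2-C1 at the saddle point the guess came to 2.02 Å, 0.02 Å too long. The guess for C1-Br3 at the transition state, 2.15 Å, was 0.08 Å too short.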